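`CC(=O)OC[C:6](=[CH2:5])[N-:4][N+:2]#[C:1]C`

A methyl group sits on C1, C6 carries an acetoxymethyl group, and C5 is a methylene end with two hydrogens. The reaction as drawn is `CC(=O)OC[C:6](=[CH2:5])[N-:4][N+:2]#[C:1]C>>CC(=O)OC[C:6]1=[N:4][N:2]=[C:1](C)[CH2:5]1`. As drawn, from left to right, this step is a 1,5-electrocyclisation of an N-vinyl nitrile imine.

The reactant is an open chain of five heavy atoms, C5, C6, N4, N2 and C1, and the acetoxymethyl group and the methyl group are its only branches. Reading along the chain from the alkene end, C5 is double-bonded to C6, C6 is singly bonded to N4, N4 is singly bonded to N2, and N2 is triple-bonded to C1. The drawing puts a formal negative charge on N4 and a formal positive charge on N2, so the molecule is neutral overall, with two charged neighbours. Neither C1 nor C6 bears a hydrogen. The two ends of the chain, C5 and C1, are the atoms that must meet.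

C1-C5 forms, and this new bond closes a ring of five atoms. In the same step C6-C5 drops to a single bond, N4-C6 rises to a double bond, and the triple bond C1-N2 becomes a double bond. In the product both formal charges are gone. C1 now bears the methyl group and the new bond to C5, C5 is the methylene of the ring, and C6 holds the acetoxymethyl group outside the ring. No bond of the ester group changes, and no atom enters or leaves, so reactant and product are isomers.

On geometries from B3LYP-D3(BJ)/def2-SVP throughout: electronic energies in the gas phase, with barriers from the reactant at its lowest located minimum. This step's barrier is 18.2 kcal/mol at B3LYP/def2-SVP and 18.8 kcal/mol at B3LYP-D3(BJ)/def2-SVP: it moves by +0.6 kcal/mol. Among the 100 steps of its class computed alike the median move is -1.5 kcal/mol; between -2.0 kcal/mol and -0.7 kcal/mol lie eight of ten: this step lies over the upper end of that span. For a next step of this class computed alike: add the class's median to the barrier at B3LYP/def2-SVP and allow for 0.8 kcal/mol: in eight of ten or more of these steps the sum lay that near the barrier at B3LYP-D3(BJ)/def2-SVP. This step's own sum, 16.7 kcal/mol, misses its barrier at B3LYP-D3(BJ)/def2-SVP by 2.1 kcal/mol: more than the allowance; without the median added the miss is 0.6 kcal/mol; this step is itself among the 100 steps counted.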